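Look at the two molecules on the board, `c1csc([C:8]#[CH:6])c1` and `C[S:9][OH:4]`. In the alkyne, C8 carries the thiophene ring and C6 carries a hydrogen of its own. What tells these two carbons apart as drawn? C8 has the ring and no hydrogen; C6 has a hydrogen and no ring. The thiophene is a five-membered ring with a sulfur of its own. That ring sulfur is a spectator here, and S9 is the sulfur you follow. In the partner, S9 carries a methyl group and O4, and O4 carries H4.

What has to happen? S9 must bond to one alkyne carbon, H4 must move from O4 to the other, and O4 stays on S9. In each direction two bonds form and one breaks. Here is the one direction: `c1csc([C:8]#[CH:6])c1.C[S:9][OH:4]>>C[S@:9]([C:8](c1cccs1)=[CH2:6])=[O:4]`. C8-S9 forms, C6-H4 forms and O4-H4 breaks. In the product, `[CH2:6]=[C:8](c1cccs1)[S@@:9](C)=[O:4]`, C8 holds both the ring and S9, and C6 is a methylene end.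

Now swap the carbons: `c1csc([C:8]#[CH:6])c1.C[S:9][OH:4]>>C[S@@:9](/[CH:6]=[CH:8]/c1cccs1)=[O:4]`. This time C6-S9 forms, C8-H4 forms and O4-H4 breaks. In the product, `C[S@:9](=[O:4])/[CH:6]=[CH:8]/c1cccs1`, C6 holds S9 and C8 holds the ring. In both products S9 has three neighbours, where it started with two.

You now have a fork, and three open questions. How far has each bond come at each transition state? How high is each barrier? And what sets the two transition states apart?

One convention for what comes next: the charges are IAO charges and the bond orders are of Wiberg's kind, in the IAO basis, at B3LYP-D3(BJ)/def2-SVP.

Take the C8-S9 path. Its saddle point shows 1.47 Å for C6-H4 and 2.39 Å for C8-S9 and 1.14 Å for O4-H4 at the transition state of the sulfur at more substituted carbon path. Where does H4 stand between its old partner and its new one? O4-H4 and C6-H4 are about equally far along at the transition state of the sulfur at more substituted carbon path.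

Now the C6-S9 path. The optimised structure here has 1.53 Å for C8-H4 and 2.30 Å for C6-S9 and 1.11 Å for O4-H4 at the transition state of the sulfur at less substituted carbon path. And H4 on this path? At the transition state of the sulfur at less substituted carbon path, O4-H4 and C8-H4 are about equally far along. What about the new bond to sulfur? C6-S9 is further along than O4-H4 at the transition state of the sulfur at less substituted carbon path. Set it beside the new bond to hydrogen as well: at the transition state of the sulfur at less substituted carbon path, C8-H4 is less advanced than C6-S9. Where do the two saddle points stand on their paths? The transition state is early in both paths.

How high are they? Both paths start from the same two molecules, and one convention covers the energies: the setting, unless another is named: electronic energy, ωB97M-V/def2-TZVP//B3LYP-D3(BJ)/def2-SVP, the gas phase, with a barrier measured from the separated molecules. In the calculation, the barrier in electronic energy above the separated molecules at ωB97M-V/def2-TZVP//B3LYP-D3(BJ)/def2-SVP in the gas phase on the sulfur at more substituted carbon path, 12.1 kcal/mol, and that on the sulfur at less substituted carbon path, 12.8 kcal/mol, are about the same. Set side by side, the barrier in electronic energy above the separated molecules at ωB97M-V/def2-TZVP//B3LYP-D3(BJ)/def2-SVP in the gas phase of the sulfur at less substituted carbon path and that of the sulfur at more substituted carbon path lie 0.7 kcal/mol apart, which counts as about the same. What is the verdict on the fork? The sulfur at more substituted carbon path and the sulfur at less substituted carbon path lie too close to name a winner.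

What, then, sets the two transition states apart? Begin with what they share: the two paths are about the same in the O4-H4 distance, the charge on O4 and the charge on H4, all at the transition state. The next atom to ask about is S9. The charge on S9 at the transition state of the sulfur at less substituted carbon path, 0.66 e, is more positive than that at the transition state of the sulfur at more substituted carbon path, 0.61 e. And the two alkyne carbons? On the C8-S9 path they show -0.35 e on C6 at the transition state of the sulfur at more substituted carbon path and -0.03 e on C8. On the C6-S9 path they show -0.19 e on C8 at the transition state of the sulfur at less substituted carbon path and -0.23 e on C6.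

Where do the two paths end up? The reaction energy in electronic energy between the separate, relaxed molecules of the two sides at ωB97M-V/def2-TZVP//B3LYP-D3(BJ)/def2-SVP in the gas phase on the sulfur at more substituted carbon path, -32.1 kcal/mol, and that on the sulfur at less substituted carbon path, -32.3 kcal/mol, are about the same. And how far does the gap in the barriers hang on the level? The barrier in electronic energy above the separated molecules at B3LYP-D3(BJ)/def2-SVP in the gas phase on the sulfur at less substituted carbon path, 7.4 kcal/mol, is higher than that on the sulfur at more substituted carbon path, 5.7 kcal/mol.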